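Trust the drawing and nothing beyond it: `O=[C:8]=[C:3](F)F.C[C:4]#[C:5]C(F)(F)F>>C[C:4]1=[C:5](C(F)(F)F)[C:3](F)(F)[C:8]1=O`. Start with what sits on the four reacting carbons. C8 carries the oxygen through a double bond and is joined to C3 by a second double bond, and C3 bears two fluorine atoms. In the alkyne, C4 carries a methyl group and C5 a trifluoromethyl group, and a triple bond joins the two. Each end of the alkyne has a different neighbour, and each end of the ketene too: C8 has oxygen next to it, C3 has fluorine. The right-hand side shows which pairing is drawn: the new bonds are C3-C5 and C8-C4, which puts C5, with its trifluoromethyl group, next to C3, and C4, with its methyl group, next to C8. The molecule on the right holds a four-membered ring. C3-C8 drops to a single bond; C4-C5 is drawn double on the right. The step drawn here, read from left to right, is a [2+2] cycloaddition of a ketene with an alkyne to a cyclobutenone.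

Order of events and heights lie outside a drawing, and a sceptic asks for both. For all that comes, energies are given in electronic energy at B3LYP-D3(BJ)/def2-SVP in the gas phase and a barrier is counted from the complex of the two partners, unless something else is named. For the bonds, by bond order is meant the Wiberg bond order in the IAO basis.

What lengths and bond orders do C3-C5 and C8-C4 have on the climb? The point at 17% of the stretch of the path in which the bonds change has an electronic energy at B3LYP-D3(BJ)/def2-SVP in the gas phase of 12.3 kcal/mol above the complex of the two partners, with 2.68 Å for C3-C5 (bond order 0.11), 1.91 Å for C8-C4 (0.37). Where does the transition state lie? 17% of the stretch of the path in which the bonds change lies before the transition state. How high is it? The calculation gives a 12.3 kcal/mol barrier above the complex of the two partners, in electronic energy at B3LYP-D3(BJ)/def2-SVP in the gas phase. A sceptic wants a second level beside it, and that one has a 14.9 kcal/mol barrier above the complex of the two partners, in electronic energy at ωB97M-V/def2-TZVP//B3LYP-D3(BJ)/def2-SVP in the gas phase.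

How far have the two forming bonds come at the transition state? Early or late is judged here by the bond orders: on average the two forming bonds have come 24% of their way at the transition state (early under 40%, late over 60%), which makes it early; the place on the way, in per cent of the stretch, is a second measure. Which of the two, C8-C4 or C3-C5, is further along there? At the transition state, C8-C4 is further along than C3-C5. Do C3-C5 and C8-C4 change together or one after the other? Along the path C8-C4 changes before C3-C5. When has each made half of its change? C8-C4 has made half of its change by 20% of the stretch of the path in which the bonds change, and C3-C5 has made half of its change by 62% of that stretch. The path has a single stage.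

Now C3-C5 and C8-C4 once more: what lengths and bond orders do they have further along the stretch? The point at 74% of the stretch of the path in which the bonds change has an electronic energy at B3LYP-D3(BJ)/def2-SVP in the gas phase of 10.9 kcal/mol below the complex of the two partners, with 2.01 Å for C3-C5 (bond order 0.63), 1.52 Å for C8-C4 (0.89). At 74% of that stretch the path is not yet at its end: the energy there lies 56.9 kcal/mol above the minimum at the product end of the path. The step as a whole comes with a reaction energy that comes to -67.8 kcal/mol between the minima at the two ends of the path, in electronic energy at B3LYP-D3(BJ)/def2-SVP in the gas phase.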